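A: Which bonds form and which break in `N/[N:16]=[N:15]\[CH2:10][CH:12](O)[OH:4]>>O[CH:12]=[O:4].N[NH:16][N:15]=[CH2:10]`? N16-H4 forms. O4-H4 breaks, and C12-C10 breaks. That is one bond formed and two broken.

B: What is the starting molecule, group by group?

A: A single open chain, `N/[N:16]=[N:15]\[CH2:10][CH:12](O)[OH:4]`. An amino group stands on N16. N16 is double-bonded to N15, N15 is joined to the methylene carbon C10, and C10 is joined to C12. C12 carries one hydrogen and two hydroxyl groups. One of these hydroxyl groups is O4 with H4.

B: H4 goes from O4 to N16, then. What happens to the bonds that lie between these two ends?

A: C12-O4 rises to a double bond. C10-N15 rises to a double bond. N16-N15 drops to a single bond.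

B: And what is there at the end that was absent at the start?

A: Two molecules where there was one. `O[CH:12]=[O:4]` is formic acid: C12 keeps its unlabelled hydroxyl group and now bears a carbonyl oxygen, O4. `N[NH:16][N:15]=[CH2:10]` holds all three nitrogens: a terminal methylene carbon C10 double-bonded to N15, then N16 with the former H4 and the amino group.

B: Name the reacting atoms.

A: H4, O4, C12, C10, N15 and N16. At the transition state the reacting atoms form a ring of six atoms.

B: And which bonds change in the other case?

A: `[H][H].[H]/[N:1]=[CH:9]/[C:11]#[C:3]O>>O[CH:3]=[C:11]=[CH:9][NH2:1]` is the second reaction. C3-Ha forms and N1-Hb forms. Hb-Ha breaks. That is two bonds formed and one broken.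

B: Two molecules go in here. What are they?

A: `[H][H]` is dihydrogen. `[H]/[N:1]=[CH:9]/[C:11]#[C:3]O` is a chain with an imine end and an alkyne end. N1 bears one hydrogen and is double-bonded to C9. C9 is joined to C11, C11 is triple-bonded to C3, and C3 bears a hydroxyl group.

B: The two hydrogens land on the two ends, Hb on N1 and Ha on C3. What of the chain between them?

A: N1-C9 drops to a single bond. C9-C11 rises to a double bond. C3-C11 drops from a triple bond to a double bond.

B: The product?

A: One molecule, `O[CH:3]=[C:11]=[CH:9][NH2:1]`. N1 is now an amino nitrogen with Hb on it. C9, C11 and C3 hold two double bonds in a row that meet at C11. C3 has Ha beside its hydroxyl group.

B: And the reacting atoms?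

A: Hb, Ha, C3, C11, C9 and N1. Here too the reacting atoms form a ring of six atoms at the transition state.

B: Where are the two alike, going by the drawings alone?

A: In each, a nitrogen takes up a hydrogen, and three bonds along a chain change their drawn order. Each ring of reacting atoms has six members.

B: And where do they part?

A: In many places. One ring holds a single hydrogen, the other holds two. In one case the hydrogen comes from a hydroxyl group, in the other from dihydrogen. One reaction cuts a carbon-carbon bond and ends with two molecules. The other leaves every bond between heavy atoms joined and ends with one molecule. The elements differ as well: three nitrogens in a row there, a single nitrogen here.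

B: Which of these points does the comparison name?

A: Of the features read off the drawings, the second reaction starts from two molecules, the first reaction from one; in both a hydrogen is among the atoms whose bonds form or break.

B: From where is each barrier counted?

A: The first reaction's barriers are counted from the minimum at the reactant end of the path, the second's from the separated molecules; all stand at ωB97M-V/def2-TZVP on geometries from B3LYP-D3(BJ)/def2-SVP in the gas phase.

B: And the terms beyond the electronic energy?

A: The frequencies at B3LYP-D3(BJ)/def2-SVP give the zero-point and thermal terms; the temperature is 298.15 K.

B: How high is each barrier in each kind of energy?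

A: For the first reaction, in kcal/mol: 48.6 in electronic energy, 44.9 with zero-point energy, 44.6 as an enthalpy, 45.5 as a free energy (harmonic, 1 atm), 45.3 as a free energy (low modes after Grimme, 1 M). From electronic energy to free energy, the second reaction's barrier in kcal/mol reads 37.0, 39.9 (zero-point energy added), 37.7 (enthalpy), 47.2 (free energy, harmonic, 1 atm), 45.3 (free energy, low modes after Grimme, 1 M).

B: What does zero-point energy do to each barrier?

A: In the calculation, zero-point energy shifts the first reaction's barrier by -3.7 kcal/mol and the second reaction's by +2.9 kcal/mol; 6.6 kcal/mol lies between the two steps, and the lower one is the first reaction's.

B: Which single step is the largest in each?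

A: Taken step by step, the largest single step in size is zero-point energy in the first reaction, -3.7 kcal/mol, and the entropy term in the second, +9.5 kcal/mol.

B: And the step from enthalpy to free energy?

A: From enthalpy to free energy (harmonic, 1 atm) the second reaction's barrier shifts by +9.5 kcal/mol and the first reaction's by +0.9 kcal/mol; 8.6 kcal/mol lies between the two steps, and the higher one is the second reaction's.

B: The fifth kind of energy stands at another standard state. What does that change do?

A: Moving the standard state from 1 atm to 1 M lowers the free-energy barrier by 1.9 kcal/mol at 298.15 K (RT ln 24.46) where two molecules become one saddle point, as in the second reaction, and leaves it as it is where one species goes in, as in the first reaction.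

B: Where do the two barriers stand against each other at the start and at the end of the series?

A: By the computed values, the first reaction's barrier is the higher by 11.6 kcal/mol in electronic energy; in free energy (low modes after Grimme, 1 M) nothing is left of the gap: the two are equal.

B: How does this pair stand among other pairs of its kind?

A: As in 100 of 100 pairs of this kind, the reaction from two molecules has the higher step from enthalpy to free energy. Where two molecules must meet, the saddle point has less freedom of motion than the separate molecules; the entropy lost, times the temperature, adds to the free-energy barrier.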